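The task is to follow this reaction along its path and to say which bonds change, where the transition state lies and how high the barrier is. In `c1ccc([N-:3][N+:8]#[CH:2])cc1` a phenyl ring sits on N3, which bears the formal negative charge; its neighbour N8 bears the formal positive charge and is joined by a triple bond to C2, a carbon with one hydrogen. In `C[C:5](CC(F)F)=[O:4]` the carbonyl carbon C5 carries a methyl group and a difluoroethyl group, the two fluorines sitting on the end carbon of that chain, and O4 is the carbonyl oxygen. The reaction as drawn is `c1ccc([N-:3][N+:8]#[CH:2])cc1.C[C:5](CC(F)F)=[O:4]>>C[C@@:5]1(CC(F)F)[N:3](c2ccccc2)[N:8]=[CH:2][O:4]1`. As drawn, from left to right, this step is a 1,3-dipolar cycloaddition of a nitrile imine to a carbonyl group.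

Two bonds form, C2-O4 and N3-C5. O4-C5 drops to a single bond. C2-N8 is drawn as a triple bond on the left and as a double bond on the right. The phenyl ring stays on N3, and the methyl and difluoroethyl groups stay on C5. The product holds a ring of five atoms, in which N3 is bonded to N8 and C5, and C2 is bonded to N8 and O4.

For the numbers that come next, two conventions apply. Throughout, by bond order is meant the Wiberg bond order in the IAO basis. Unless something else is named, an energy here is an electronic energy at B3LYP-D3(BJ)/def2-SVP in the gas phase and a barrier is counted from the complex of the two partners.

On the path, the pairs to watch are C2 with O4 and N3 with C5. 3% of the way along the stretch of the path in which the bonds change, the electronic energy at B3LYP-D3(BJ)/def2-SVP in the gas phase lies 4.6 kcal/mol above the complex of the two partners; C2-O4 measures 2.51 Å (bond order 0.05), N3-C5 measures 2.49 Å (0.08).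

Where does the transition state lie? 39% of the stretch of the path in which the bonds change lies before the transition state. How far have the bond changes come there? Judged by how far the bond changes have come at the transition state, 27% on average (under 40% early, over 60% late), the transition state is early; the per cent of the stretch says where it lies on the way, which is another measure. Along the path the bonds change in one stage. How high is the barrier at that saddle point? The calculation gives a 10.8 kcal/mol barrier above the complex of the two partners, in electronic energy at B3LYP-D3(BJ)/def2-SVP in the gas phase, beside a 12.2 kcal/mol barrier above the complex of the two partners, in electronic energy at ωB97M-V/def2-TZVP//B3LYP-D3(BJ)/def2-SVP in the gas phase.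

C2 and O4, N3 and C5 are again the pairs to look at, now on the other side of the transition state. 98% of the way along the stretch of the path in which the bonds change, the electronic energy at B3LYP-D3(BJ)/def2-SVP in the gas phase lies 31.1 kcal/mol below the complex of the two partners; C2-O4 measures 1.38 Å (bond order 1.01), N3-C5 measures 1.64 Å (0.86). The path goes on beyond the point at 98% of that stretch: the energy there is still 7.9 kcal/mol above the minimum at the product end of the path. The step has a reaction energy that comes to -39.0 kcal/mol between the minima at the two ends of the path, in electronic energy at B3LYP-D3(BJ)/def2-SVP in the gas phase.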